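`[H]/N=[C:5]([O:2]C)\[C:1](C)=[CH:6]/C`

Let us draw the ring of four atoms that the reacting atoms form at the saddle point: O2, C5, C1 and C6. We start from `[H]/N=[C:5]([O:2]C)\[C:1](C)=[CH:6]/C`. The methoxy oxygen O2 is bonded to C5, the carbon that also carries the imine nitrogen. C5 is joined to C1, which bears a methyl group, and C1 is double-bonded to C6, which bears a hydrogen and a methyl group.

Now we look at the other side, `C[O:2][CH:6](C)[C:1](C)=[C:5]=N`. The methoxy group stands on C6. So C5-O2 breaks and C6-O2 forms, and the oxygen has travelled across the three-carbon unit from one end to the other. Along the carbon chain the double bond moves as well. C1-C6 drops to a single bond. C5-C1 rises to a double bond, and C5 keeps its double bond to nitrogen, so it ends up with two double bonds.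

We have one saddle point for this step, together with the minima on both sides of it, all optimised at B3LYP-D3(BJ)/def2-SVP; every other level is a single point on those structures. What do we want to know? How high is the barrier at the geometry's own level? What does each of the other levels make of it? And how high does the product lie above the reactant?

Before any energy goes on the board, we fix our convention: energies are given in electronic energy at B3LYP-D3(BJ)/def2-SVP in the gas phase, unless something else is named, and a barrier is counted from the minimum at the reactant end of the path.

For the barrier, keeping the structures of the saddle point and of the minima on both sides as B3LYP-D3(BJ)/def2-SVP gave them, the barrier in electronic energy above the minimum at the reactant end of the path in the gas phase is 70.5 kcal/mol at B3LYP-D3(BJ)/def2-SVP, 70.7 kcal/mol at B3LYP/def2-SVP, 73.2 kcal/mol at M06-2X/def2-TZVP and 71.0 kcal/mol at ωB97M-V/def2-TZVP.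

Next we write the reaction energies underneath. At the geometry's own level we obtain a reaction energy of 24.8 kcal/mol in electronic energy between the minima at the two ends of the path at B3LYP-D3(BJ)/def2-SVP in the gas phase. The computed value beside it is a reaction energy of 25.4 kcal/mol in electronic energy between the minima at the two ends of the path at B3LYP/def2-SVP//B3LYP-D3(BJ)/def2-SVP in the gas phase. Then comes a reaction energy of 22.6 kcal/mol in electronic energy between the minima at the two ends of the path at M06-2X/def2-TZVP//B3LYP-D3(BJ)/def2-SVP in the gas phase. The fourth entry is a reaction energy of 23.7 kcal/mol in electronic energy between the minima at the two ends of the path at ωB97M-V/def2-TZVP//B3LYP-D3(BJ)/def2-SVP in the gas phase.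

Now the shifts of the barrier against the geometry's own level, in the same order. Going from B3LYP-D3(BJ)/def2-SVP to B3LYP/def2-SVP//B3LYP-D3(BJ)/def2-SVP, in electronic energy in the gas phase, moves the barrier, counted from the minimum at the reactant end of the path, by 0.3 kcal/mol, which counts as about the same. Going from B3LYP-D3(BJ)/def2-SVP to M06-2X/def2-TZVP//B3LYP-D3(BJ)/def2-SVP, in electronic energy in the gas phase, raises the barrier, counted from the minimum at the reactant end of the path, by 2.7 kcal/mol. Going from B3LYP-D3(BJ)/def2-SVP to ωB97M-V/def2-TZVP//B3LYP-D3(BJ)/def2-SVP, in electronic energy in the gas phase, moves the barrier, counted from the minimum at the reactant end of the path, by 0.5 kcal/mol, which counts as about the same.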